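`C=[CH:9][C:6](=[O:8])[C:1](N)(O)[OH:3]`

Two bonds have to be made here, O8-H3 and C6-H9, and three have to be given up, O3-H3, C1-C6 and C9-H9. That is what the drawn structures demand when `C=[CH:9][C:6](=[O:8])[C:1](N)(O)[OH:3]` falls apart into `N[C:1](O)=[O:3]` and `C=[C:9]=[CH:6][OH:8]`.

Reading the starting material as drawn, C6 is the ketone carbon. It carries O8, the vinyl carbon C9 on one side, and on the other side C1, which bears an amino group and two hydroxyl groups. One of those hydroxyl groups is O3 with its hydrogen H3. In the products C1 has left with its nitrogen and both oxygens as a carbamic acid, O8 has picked up H3, and H9 has moved from C9 to its neighbour C6. What remains of the enone is an allene bearing a hydroxyl group.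

So there are two hydrogen shifts and one carbon-carbon cleavage in a single step. Three questions are open. Do these events run side by side or one after another? Where on the path does the transition state lie? How high is the climb?

Two conventions are needed to read what comes next: bond orders are Wiberg bond orders in the IAO basis, and energies are given in electronic energy at B3LYP-D3(BJ)/def2-SVP in the gas phase, unless something else is named, and a barrier is counted from the minimum at the reactant end of the path.

The place to begin looking is H9 and its two carbons, alongside the link from C6 to C1. In the calculation, at 27% of the stretch of the path in which the bonds change the electronic energy at B3LYP-D3(BJ)/def2-SVP in the gas phase is 54.2 kcal/mol above the minimum at the reactant end of the path, with O8-H3 at 1.62 Å (bond order 0.14), C6-H9 at 1.52 Å (0.15), O3-H3 at 1.00 Å (0.73), C1-C6 at 1.69 Å (0.77), C9-H9 at 1.22 Å (0.71).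

That raises the matter of sequence for the two hydrogens. As for H9 leaving its carbon and H3 arriving on the ketone oxygen, along the path C9-H9 changes before O8-H3. For the carbon-carbon cleavage, along the path C1-C6 lags behind C9-H9. The two ends of the H3 transfer can be asked about as a pair, and along the path O8-H3 and O3-H3 change together.

Where is the top of the hill? The computed path says that the transition state lies at 56% of the stretch of the path in which the bonds change.

What is left to check is the product end, where the thing to look at is H3 between its two oxygens and the gap between C1 and C6. There, at 97% of the stretch of the path in which the bonds change the electronic energy at B3LYP-D3(BJ)/def2-SVP in the gas phase is 52.2 kcal/mol above the minimum at the reactant end of the path, with O8-H3 at 0.98 Å (bond order 0.72), C6-H9 at 1.09 Å (0.84), O3-H3 at 1.58 Å (0.13), C1-C6 at 2.16 Å (0.12), C9-H9 at 1.95 Å (0.02).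

Now the height of the climb, the number a synthetic chemist asks for at once. The path's own top corresponds to a barrier of 86.6 kcal/mol in electronic energy above the minimum at the reactant end of the path at B3LYP-D3(BJ)/def2-SVP in the gas phase. A single-point energy on the same geometries yields a barrier of 91.2 kcal/mol in electronic energy above the minimum at the reactant end of the path at ωB97M-V/def2-TZVP//B3LYP-D3(BJ)/def2-SVP in the gas phase.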